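The bonds at stake in `CCC[C@:8]1(C)[CH2:5][N:7](C)[C:6]1=O>>CCC[C:8](C)=[CH2:5].C[N:7]=[C:6]=O` are C8-C6 and C5-N7. Both break, and no bond forms between atoms that were apart in the reactant. C8-C5 rises to a double bond, and N7-C6 rises to a double bond as well. The reactant holds a four-membered ring with a carbonyl group in it. In that ring, C8 carries a methyl group and a propyl group, N7 carries a methyl group, and C5 is a methylene end. Once the ring has opened at both places, C8 and C5 stand in the alkene, while N7 and C6 stand in the isocyanate with the carbonyl oxygen still on C6. The step drawn here, read from left to right, is a [2+2] cycloreversion of a beta-lactam to an alkene and an isocyanate.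

The saddle point of this step and the minima on both sides were optimised at B3LYP-D3(BJ)/def2-SVP in gas phase, and every other level taken up here is a single point on those geometries. How high does the saddle point stand above the reactant? How far does that number differ from one level to another? And what separates the reactant from the alkene and the isocyanate in energy? For what comes next, the level is B3LYP-D3(BJ)/def2-SVP in the gas phase, the energies are given in electronic energy and a barrier is counted from the reactant at its lowest located minimum, unless something else is named.

The shifts come before the barriers, one functional after another and one basis set after another. With the basis set kept, going from B3LYP-D3(BJ)/def2-SVP to B3LYP/def2-SVP//B3LYP-D3(BJ)/def2-SVP, in electronic energy in the gas phase, moves the barrier, counted from the reactant at its lowest located minimum, by 0.8 kcal/mol: the two values count as about the same. A change of basis set comes next: going from B3LYP-D3(BJ)/def2-SVP to B3LYP-D3(BJ)/def2-TZVP//B3LYP-D3(BJ)/def2-SVP, in electronic energy in the gas phase, lowers the barrier, counted from the reactant at its lowest located minimum, by 5.0 kcal/mol. Then a second functional with its own basis set: going from B3LYP-D3(BJ)/def2-SVP to M06-2X/6-31G(d)//B3LYP-D3(BJ)/def2-SVP, in electronic energy in the gas phase, raises the barrier, counted from the reactant at its lowest located minimum, by 3.9 kcal/mol. A third functional comes last, with the basis set of the geometry's own level: going from B3LYP-D3(BJ)/def2-SVP to ωB97X-D/def2-SVP//B3LYP-D3(BJ)/def2-SVP, in electronic energy in the gas phase, raises the barrier, counted from the reactant at its lowest located minimum, by 9.0 kcal/mol. On the other basis set, going from B3LYP-D3(BJ)/def2-SVP to ωB97X-D/def2-TZVP//B3LYP-D3(BJ)/def2-SVP, in electronic energy in the gas phase, raises the barrier, counted from the reactant at its lowest located minimum, by 3.8 kcal/mol.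

As for the height of the saddle point, level after level on the same structures (the saddle point and the minima on both sides, from B3LYP-D3(BJ)/def2-SVP), the barrier in electronic energy above the reactant at its lowest located minimum in the gas phase reads 58.2 kcal/mol at B3LYP-D3(BJ)/def2-SVP, 59.0 kcal/mol at B3LYP/def2-SVP, 53.2 kcal/mol at B3LYP-D3(BJ)/def2-TZVP, 62.1 kcal/mol at M06-2X/6-31G(d), 67.2 kcal/mol at ωB97X-D/def2-SVP and 62.0 kcal/mol at ωB97X-D/def2-TZVP.

Now the two sides of the step, with the alkene and the isocyanate apart from each other. The step carries a 17.9 kcal/mol reaction energy at B3LYP-D3(BJ)/def2-SVP in the gas phase, in electronic energy, between the separate, relaxed molecules of the two sides. Beside it stands a 12.4 kcal/mol reaction energy at B3LYP/def2-SVP//B3LYP-D3(BJ)/def2-SVP in the gas phase, in electronic energy, between the separate, relaxed molecules of the two sides. The change of basis set brings a 10.7 kcal/mol reaction energy at B3LYP-D3(BJ)/def2-TZVP//B3LYP-D3(BJ)/def2-SVP in the gas phase, in electronic energy, between the separate, relaxed molecules of the two sides. A second functional with its own basis set gives a 21.0 kcal/mol reaction energy at M06-2X/6-31G(d)//B3LYP-D3(BJ)/def2-SVP in the gas phase, in electronic energy, between the separate, relaxed molecules of the two sides. The third functional has a 24.1 kcal/mol reaction energy at ωB97X-D/def2-SVP//B3LYP-D3(BJ)/def2-SVP in the gas phase, in electronic energy, between the separate, relaxed molecules of the two sides on one basis set and a 17.3 kcal/mol reaction energy at ωB97X-D/def2-TZVP//B3LYP-D3(BJ)/def2-SVP in the gas phase, in electronic energy, between the separate, relaxed molecules of the two sides on the other.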